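`[Pd+:2]([c:5]1c(C)n(nc1OCC)-c1ncc(CC)cn1)(<-[OH:3][B-:6]1(OCCO1)[c:1]1ccc(F)cc1)<-[P:4](c1ccccc1)(c1ccccc1)c1ccccc1`

Next to the metal sit a pyrazole ring, bonded to Pd2 through C5, a phosphine, and the hydroxy oxygen O3 of a boronate, as the step shows: `[Pd+:2]([c:5]1c(C)n(nc1OCC)-c1ncc(CC)cn1)(<-[OH:3][B-:6]1(OCCO1)[c:1]1ccc(F)cc1)<-[P:4](c1ccccc1)(c1ccccc1)c1ccccc1>>[Pd:2]([c:1]1ccc(cc1)F)(<-[OH:3][B:6]1OCCO1)(<-[P:4](c1ccccc1)(c1ccccc1)c1ccccc1)[c:5]1c(nn(c1C)-c1ncc(CC)cn1)OCC`. OrbMol v2 (a neural network potential) produced energies and structures. The pyrazole ring holds a methyl group and an ethoxy group on the carbons flanking C5, and one of its nitrogens carries a pyrimidine ring with an ethyl group. On the other side of O3 stands B6, a negatively charged boron that holds O3, the ring oxygens of an ethylene glycol bridge, and a fluorophenyl ring through C1, with the fluorine para to C1. Palladium carries the positive charge in the drawing of the start, and the drawing of the end shows neither charge. The group that moves is the fluorophenyl ring, which passes from boron to the metal, while the boron ester stays attached to palladium through O3. The step is a transmetalation from a bound boronate. The phosphine is triphenylphosphine, bound through P4. The bond Pd2-C1 is completed, and C1-B6 is lost. The pyrazole ring and the phosphine remain on the metal throughout. Only this step of the coupling was computed, starting from the bound boronate.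

The drawing leaves the shape of the path open. Has the migrating carbon reached the metal before the step begins? C1 already touches Pd2 at the start, though the drawing shows no bond between the two. How far has the transfer gone at the saddle point? In the starting form Pd2-C1 is 2.32 Å, at the top of the barrier 2.14 Å, in the final form 2.04 Å. In the starting form C1-B6 is 1.64 Å, at the top of the barrier 2.00 Å. How far has B6 travelled from the boronate shape toward the ester shape? At the top of the barrier the sum of the three oxygen-boron-oxygen angles at B6 comes to 342°; it is 325° in the starting form and 360° in the final form. Which atoms face each other across the metal? At the top of the barrier C1 stands opposite P4, and O3 opposite C5. How does the incoming carbon swing relative to the oxygen donor? At the top of the barrier the angle C1-Pd2-O3 comes to 80°; it is 69° in the starting form and 94° in the final form. Does the pyrazole keep its place across from that oxygen? The angle C5-Pd2-O3 moves from 175° through 173° at the top of the barrier to 174°. Does the phosphine feel the arrival of the aryl carbon? In the starting form Pd2-P4 is 2.23 Å, at the top of the barrier 2.29 Å, in the final form 2.36 Å.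

What does the step cost? Gas-phase electronic energy is meant, measured from the starting form, save where noted. The path takes a climb of 11.9 kcal/mol in electronic energy to the saddle point, and it carries a barrier of 11.5 kcal/mol in free energy at 298 K, low modes after Grimme. The path was followed from one initial conformer. Where does the path finish relative to its beginning? The end lies at -0.5 kcal/mol in electronic energy against the start, which counts as level. The free energy of the step at 298 K comes to -1.0 kcal/mol. The potential imitates ωB97M-V in def2-TZVPD.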